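In `CC[n:2]1[n:3][c:1](C)[o:6][c:8]1=O>>CC[N-:2][N+:3]#[C:1]C.O=[C:8]=[O:6]`, an ethyl group sits on N2, a methyl group sits on C1, and C8 carries a carbonyl oxygen.

The step drawn here, read from left to right, is a loss of carbon dioxide from a 1,3,4-oxadiazol-2(3H)-one to a nitrile imine.

What is each molecule? The reactant `CC[n:2]1[n:3][c:1](C)[o:6][c:8]1=O` is a five-membered ring. Its atoms run N2, N3, C1, O6, C8 and back to N2. The product side holds two separate molecules: the nitrile imine `CC#[N+][N-]CC` and carbon dioxide `O=C=O`.

Which bonds are gone, and which are new? C1-O6 breaks and N2-C8 breaks. No new bond joins two atoms that were apart in the reactant.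

What do the reacting atoms look like on the product side? In the nitrile imine, C1-N3 is a triple bond, N3 bears a formal positive charge and N2 bears a formal negative charge. In carbon dioxide, C8-O6 rises to a double bond.

One set of geometries, optimised at B3LYP-D3(BJ)/def2-SVP, serves both levels; the comparison is of electronic energies in the gas phase; reaction energies are differences between the separate, relaxed molecules of the two sides.

For this step the calculation gives a reaction energy of 52.7 kcal/mol at M06-2X/def2-TZVP and of 54.6 kcal/mol at ωB97M-V/def2-TZVP; that is a shift of +1.9 kcal/mol.

Within the class, over 111 counted steps, the median shift is +2.5 kcal/mol and eight of ten fall between +1.6 kcal/mol and +3.8 kcal/mol; this step, one of those counted, lies inside that span.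

For a further step of this class, its reaction energy at M06-2X/def2-TZVP plus 2.5 kcal/mol stands for the one at ωB97M-V/def2-TZVP, with a margin of 1.3 kcal/mol, as far as that span reaches from the median; what the margin covers is the shift's spread among the counted steps, not the error of either level.

This step by the rule: 52.7 kcal/mol plus 2.5 kcal/mol comes to 55.2 kcal/mol; the calculation at ωB97M-V/def2-TZVP has 54.6 kcal/mol, a gap of 0.6 kcal/mol, inside the margin.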